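How far apart are the reacting carbons at the saddle point when the isopropyl radical meets the substrate? The reaction as drawn is `O([C@@H]1CC(C(O)=O)=C[C@@H](O)[C@H]1O)[C:4](C(=O)O)=[CH2:3].C[CH:8]C>>O([C@H]1[C@H](O)[C@@H](C=C(C1)C(O)=O)O)[C:4]([CH2:3][CH:8](C)C)C(=O)O`. In kind, the step is an attack of a carbon radical at the methylene end of an alkene that bears a carbonyl group. The radical centre C8 carries two methyl groups. C3 is the terminal methylene carbon of the alkene, and its partner C4 carries a carboxylic acid group and the oxygen that links the alkene to the ring. One bond forms, C3-C8, and as drawn none breaks, while C3-C4 turns into a single bond. In the product the unpaired electron sits on C4, next to the carboxylic acid group and that oxygen. Two questions of geometry are open: how far apart are C3 and C8 at the saddle point, and how far has C3-C4 stretched there? For the new bond, the optimised structures give C3-C8 at 2.39 Å at the transition state and C3-C8 measuring 1.54 Å at the product end of the path. For the alkene bond, the computation returns C3-C4 of length 1.33 Å at the start of the path, C3-C4 measuring 1.35 Å in the transition structure and C3-C4 measuring 1.49 Å at the product end of the path. What does it cost to reach this transition state, and how much energy does the step release? For the energies, the zero is the complex of the two partners, in gas-phase electronic energy. Both geometries and energies were produced by a neural network potential, OrbMol v2. The computation gives a barrier of 4.5 kcal/mol. For the step as a whole, it gives a reaction energy of -35.8 kcal/mol from the first minimum to the last. One arrangement and conformer of the partners was followed, and a lower one is not ruled out. The potential imitates ωB97M-V with def2-TZVPD.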